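Look with me at the two reacting atoms in `n1c([nH]nc1N1CCC([N:3]2C[C@@H]3CCCCN3C[C@@H]2Cc2ccc(Cl)cc2)CC1)N.[Br:7][CH2:9]C=C>>C=C[CH2:9][N@+:3]1(C2CCN(c3n[nH]c(N)n3)CC2)C[C@@H]2CCCCN2C[C@@H]1Cc1ccc(Cl)cc1.[Br-:7]`. N3 is a ring nitrogen with three carbon neighbours: a ring methylene, the ring carbon bearing the chlorobenzyl group, and a carbon of the piperidine ring. What sits on C9? A vinyl group, two hydrogens and the bromine Br7. Now compare the two sides. In the product N3-C9 is a new bond and N3 carries a positive charge, while C9-Br7 is lost and the bromine appears as bromide. What happens here is an SN2 attack on an alkyl halide by a tertiary amine.

Two questions are open. How high is the barrier of this step? And when you quote that height, which kind of energy do you mean, and from which zero do you count? For this case, counting starts at the separated molecules, in gas-phase electronic energy, unless noted. Both geometries and energies were computed with OrbMol v2, which is a neural network potential.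

What does the bare climb come to? The saddle point carries a barrier of 21.7 kcal/mol, in electronic energy, above the separated molecules. The path began from one starting conformer.

Now take the next kind of energy that you can quote for the same saddle point, the free energy. Its low modes are treated after Grimme: each vibration's entropy is placed between that of a harmonic oscillator and that of a free rotor, the softer the vibration the closer to the rotor, while zero-point energy and enthalpy stay harmonic. Does this change of kind shift the number? On the scale of free energy (Grimme's treatment of low modes, 298 K, 1 atm), the barrier from the separate molecules stands 15.8 kcal/mol higher than in electronic energy. That brings you to a barrier of 37.5 kcal/mol, in free energy, above the isolated molecules.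

Now the zero. From where is the barrier counted? The isolated molecules give one zero, and the pair formed by the two partners gives another. How far apart do these two lie? From the partners' complex the electronic barrier is 5.4 kcal/mol higher than from the separated molecules. The saddle point then carries a barrier of 27.1 kcal/mol, in electronic energy, above the partners' complex. And in free energy, the same saddle point carries a barrier of 30.5 kcal/mol, in free energy, above the complex of the two partners. The potential imitates ωB97M-V/def2-TZVPD.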